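Which bonds have to be made and broken, and between which atoms, in `Cl[C:8]([CH:9]=[C:6]=[O:7])=[O:2].FC(F)(F)[C:4]#[CH:3]>>FC(F)(F)[c:4]1[o:2][c:8](Cl)[cH:9][c:6](=[O:7])[cH:3]1`?

The step drawn here, read from left to right, is a [4+2] cycloaddition of an alpha-oxoketene with an alkyne to a 4H-pyran-4-one.

What is each molecule on the left? One partner is the alpha-oxoketene: an acid chloride with C8 as its carbonyl carbon and O2 as its carbonyl oxygen, tied through C9 to a ketene unit whose central carbon is C6 and whose oxygen is O7. The other partner is a terminal alkyne, whose two alkyne carbons are C3 and C4.

What stands on the right? One molecule, built on a six-membered ring that holds one oxygen.

Which bonds are new, and which are gone? Two bonds are new. O2-C4 joins the carbonyl oxygen of the acid chloride to one alkyne carbon, and C6-C3 joins the central ketene carbon to the other. No connection between two atoms is gone; the change elsewhere lies in the drawn multiplicity. O2-C8 drops to a single bond, and C9-C6 drops to a single bond. C8-C9 rises to a double bond, and the triple bond C4-C3 drops to a double bond.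

What sits at the reacting atoms? C4 bears the trifluoromethyl group and C3 bears a hydrogen. In the product, C6 is the ring carbonyl carbon, carrying O7. The chlorine stands on C8, the ring carbon on the far side of O2 from C4.

In this class two molecules become one; a single level serves throughout, B3LYP-D3(BJ)/def2-SVP in the gas phase, for geometries and harmonic frequencies too; the two reaction energies told here are taken between the separate, relaxed molecules of the two sides, as the product side's energy less the reactant side's.

This step's reaction energy: -52.6 kcal/mol in electronic energy, -47.6 kcal/mol with zero-point energy; the correction is +5.0 kcal/mol.

Every vibration keeps some energy even at absolute zero, its zero-point energy; two molecules end as one, so free motion has turned into further vibrations, and the product side holds more zero-point energy.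

Across all classes, over 22,029 computed steps in which two molecules become one (none larger than 28 non-hydrogen atoms), around a median of +4.5 kcal/mol, four in five of the corrections lie from +3.4 kcal/mol to +5.6 kcal/mol; where no class is known, add 4.5 kcal/mol to the electronic reaction energy and keep a margin of 1.1 kcal/mol. That margin comes from the classes counted, most of them cycloadditions, and holds less often outside them.

Among 277 counted steps of this class the median correction is +5.6 kcal/mol; +5.1 kcal/mol to +6.2 kcal/mol holds four in five; the step told here stands under that range.

The finer rule puts the reaction energy with zero-point energy of a further step of the class at its electronic reaction energy plus 5.6 kcal/mol, margin 0.6 kcal/mol, that range's farthest reach from its median; it is the correction's spread that the margin measures: how accurate the reaction energy is at this level is another matter.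

Worked on this step, the rule by the count of molecules gives -48.1 kcal/mol; computed: -47.6 kcal/mol; 0.5 kcal/mol apart, inside the count's margin of 1.1 kcal/mol.

The class's rule on this step: -52.6 kcal/mol plus 5.6 kcal/mol gives -47.0 kcal/mol, 0.6 kcal/mol from the computed -47.6 kcal/mol, inside the class's margin of 0.6 kcal/mol; on this step the rule by the count of molecules is the closer of the two; since the class's margin is the longer side of the class's range, a step beyond the end nearer the median can still lie inside that margin.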